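In `CC(=O)/[CH:8]=[N+:3](\C)[CH2-:6].CO/[CH:1]=[CH:9]/C>>CO[C@@H:1]1[C@H:8](C(C)=O)[N:3](C)[CH2:6][C@H:9]1C`, C8-C1 and C6-C9 have to be made, and no bond has to be broken outright. The step drawn here, read from left to right, is a 1,3-dipolar cycloaddition of an azomethine ylide to an alkene. The ylide `[CH2-:6]/[N+:3](C)=[CH:8]/C(C)=O` is a chain of three atoms, C8, N3 and C6. Its middle atom, N3, bears a methyl group and the formal positive charge, and it is doubly bonded to C8. C8 bears one hydrogen and an acetyl group, whose carbonyl carbon is attached directly to C8. C6 is a methylene end with the formal negative charge. The alkene `C/[CH:9]=[CH:1]/OC` is uncharged: C1 bears a methoxy group and one hydrogen, C9 bears a methyl group and one hydrogen, and the methoxy and methyl groups stand trans across the double bond. The new bond C8-C1 joins the carbon bearing the acetyl group to the carbon bearing the methoxy group. The new bond C6-C9 joins the methylene end to the carbon bearing the methyl group. C1-C9 drops to a single bond, and so does N3-C8. The product `CO[C@H:1]1[C@H:9](C)[CH2:6][N:3](C)[C@H:8]1C(C)=O` is a neutral five-membered ring, a pyrrolidine, closed by the two new bonds; C1, C8 and C9 are now stereocentres, each bearing one hydrogen. Measured from the separated molecules, the two barriers share one level, B3LYP-D3(BJ)/def2-SVP, which also gave geometries and harmonic frequencies; each gas counts as ideal, 1 atm, 298.15 K; in this class two molecules meet at the saddle point. A free energy of activation holds more than the electronic barrier: the changes in zero-point energy and thermal enthalpy, and the entropy change times minus the temperature. In free energy the barrier of this step reads 16.1 kcal/mol, in electronic energy 2.5 kcal/mol: they differ by the correction, +13.6 kcal/mol. At the saddle point the two partners travel and tumble as one body; the free motion that is lost shows in the entropy term, +12.8 kcal/mol by itself. Four in five of 170 counted steps of the class show a correction from +13.3 kcal/mol to +15.2 kcal/mol, median +14.3 kcal/mol; this step's correction lies inside that range. Once 14.3 kcal/mol was added, the electronic barrier came within the margin, 1.0 kcal/mol, of the barrier in free energy in at least four of five counted steps; estimate a further step likewise. Tried on this step: 2.5 kcal/mol and 14.3 kcal/mol add up to 16.8 kcal/mol; the calculation gives 16.1 kcal/mol: 0.7 kcal/mol off, inside the margin.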